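The question is how high the barrier of the step `COC(=O)[C:9]1=[C:1](F)[C@H:5]2O[C@@H:8]1[CH:6]=[CH:7]2>>COC(=O)[C:9]#[C:1]F.o1[cH:5][cH:7][cH:6][cH:8]1` stands and what its transition state looks like.

The forecaster could see the structures, the bonds that change, the level and the medium, and it could see no number of the calculation. In the reactant `COC(=O)[C:9]1=[C:1](F)[C@@H:5]2[CH:7]=[CH:6][C@H:8]1O2`, C1 bears the fluorine and C9 bears the ester group, and a double bond joins the two. C5 and C8 are the bridgehead carbons, linked by the oxygen bridge, and C6 and C7 carry the second double bond. C5-C1 and C8-C9 are the two bonds that break. Their loss frees the alkyne `COC(=O)C#CF` and the furan `[cH:6]1[cH:7][cH:5]o[cH:8]1`. C9-C1 rises to a triple bond, C5-C7 and C6-C8 rise to double bonds, and C7-C6 drops to a single bond.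

The step drawn here, read from left to right, is a retro-Diels-Alder loss of an alkyne from a 7-oxanorbornadiene to a furan.

The forecaster reasoned that an alkyne with these two groups should add to furan reversibly under mild conditions. It reasoned that the regained furan ring should favour the split as well. The forecaster concluded that the barrier should come out below that of an unactivated hydrocarbon analogue. The forecaster reasoned that the lengths should follow the polarisation of the alkyne in the making. It judged C1, the carbon beta to the ester, to be the more electrophilic end. It thought that in the addition furan would bond to C1 earlier and more tightly. The forecaster inferred that C5-C1 would lag and stay shorter at the transition state, while C8-C9 would be the more advanced in breaking. It expected the fluorine on C1 to keep C5-C1 somewhat tighter. It expected the ring to stay within bonding reach, and it judged that the transition state should sit in the central region.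

Now the energies. Energies are given in electronic energy at PBE0-D3(BJ)/def2-SVP//B3LYP-D3(BJ)/def2-SVP in the gas phase, unless something else is named, and a barrier is counted from the reactant at its lowest located minimum. Between the two sides the calculation finds a reaction energy of 38.5 kcal/mol in electronic energy between the separate, relaxed molecules of the two sides at PBE0-D3(BJ)/def2-SVP//B3LYP-D3(BJ)/def2-SVP in the gas phase. For the step itself the computed profile has a barrier in electronic energy above the reactant at its lowest located minimum at PBE0-D3(BJ)/def2-SVP//B3LYP-D3(BJ)/def2-SVP in the gas phase that comes to 49.3 kcal/mol. The blind forecast of 29.0 kcal/mol for the barrier in electronic energy above the reactant at its lowest located minimum at PBE0-D3(BJ)/def2-SVP//B3LYP-D3(BJ)/def2-SVP in the gas phase was 20.3 kcal/mol too low.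

The path runs in one stage, and its saddle point has a single imaginary frequency of 296i cm-1.

Next come the lengths of the two breaking bonds. The path starts with C5-C1 measuring 1.54 Å at the reactant end of the path and reaches C5-C1 measuring 1.81 Å at the transition state. The forecast of 2.15 Å for C5-C1 was 0.34 Å too long. The second breaking bond starts from C8-C9 measuring 1.55 Å at the reactant end of the path and arrives at C8-C9 measuring 2.77 Å at the transition state. The forecast of 2.30 Å for C8-C9 was 0.47 Å too short. C5-C1 makes up 86% of the stretching of the two breaking bonds in the imaginary mode, and C8-C9 makes up 14% of the stretching of the two breaking bonds in the imaginary mode.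

The electronic picture of the saddle point remains. By bond order is meant the Wiberg bond order in the IAO basis, by charge the IAO charge, at B3LYP-D3(BJ)/def2-SVP. The optimised structure has a bond order of 0.56 for C5-C1 at the transition state and a bond order of 0.16 for C8-C9. On the side of the alkyne it has a bond order of 2.22 for C9-C1. The carbons of the coming furan show a bond order of 1.23 for C5-C7, a bond order of 1.41 for C6-C8 and a bond order of 1.48 for C7-C6. C5-C1 has covered 41% of the way to its product bond order, and C8-C9 has covered 83% of the way to its product bond order. On average the two breaking bonds stand at 62% of their change in bond order. The blind forecast that the transition state would be central does not hold: this is a late transition state.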